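`CC(C)C[C-:1]([CH:7]=[CH2:6])[N+:4]#[C:9]C`

C9-C6 is the one new bond, and no bond breaks outright, in the step `CC(C)C[C-:1]([CH:7]=[CH2:6])[N+:4]#[C:9]C>>CC(C)C[C:1]1=[CH:7][CH2:6][C:9](C)=[N:4]1`. The step drawn here, read from left to right, is a 1,5-electrocyclisation of a C-vinyl nitrile ylide. On the left stands the open-chain ylide `CC(C)C[C-:1]([CH:7]=[CH2:6])[N+:4]#[C:9]C`: C1 carries the formal negative charge and N4 the formal positive charge. Besides N4, C1 bears two carbon substituents: the isobutyl group, through its methylene carbon, and the vinyl group, through C7. N4 is triply bonded to C9, which carries a methyl group. C6 is the terminal methylene carbon of the vinyl group, with two hydrogens, and C7 holds one hydrogen. On the right stands `CC(C)C[C:1]1=[CH:7][CH2:6][C:9](C)=[N:4]1`, a neutral five-membered ring made up of C1, C7, C6, C9 and N4, with no formal charge on any atom. C6 is now a ring methylene carbon lying between C7 and C9. C7-C6 drops to a single bond, and C1-C7 rises to a double bond. The nitrogen-carbon triple bond of the left side is a double bond in the ring. The comparison is of electronic energies in the gas phase; one set of geometries, optimised at B3LYP-D3(BJ)/def2-SVP, serves both levels; a reaction energy is the difference between the reactant and the product, each at its lowest located minimum. For this step the calculation gives a reaction energy of -42.7 kcal/mol at B3LYP-D3(BJ)/def2-SVP and of -41.7 kcal/mol at B3LYP-D3(BJ)/def2-TZVP; the shift is +1.0 kcal/mol. Among the 99 steps counted for this class, the median shift is +1.2 kcal/mol and eight of ten fall between +0.6 kcal/mol and +1.9 kcal/mol; this step is among those counted and lies inside that span. As to a further step of the class, the class's rule gives that step's reaction energy at B3LYP-D3(BJ)/def2-TZVP as the one at B3LYP-D3(BJ)/def2-SVP plus 1.2 kcal/mol; 0.7 kcal/mol is the margin (how far that span reaches from its median); what the margin covers is the shift's spread among the counted steps, not the error of either level. On this step: -42.7 kcal/mol plus 1.2 kcal/mol gives -41.5 kcal/mol; at B3LYP-D3(BJ)/def2-TZVP the calculation gives -41.7 kcal/mol; the two values lie 0.2 kcal/mol apart, inside the margin. On the same geometries the more reliable ωB97M-V/def2-TZVP gives this step a reaction energy of -52.3 kcal/mol.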